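Question: how does the four-membered ring of `N[C@@H:6]1[C:2](=O)[O:5][CH2:3]1` come apart into `N[CH:6]=[CH2:3]` and `O=[C:2]=[O:5]`, and how high is the barrier?

The structures as drawn come first. The ring holds four atoms: C6, C2, O5 and C3. C6 carries the amino group and one hydrogen. C2 is the carbonyl carbon, with its outer oxygen drawn double-bonded. O5 is the ring oxygen, joined to C2 on one side and to the methylene carbon C3 on the other. C3 closes the ring back to C6. To reach the products, C6-C2 breaks and C3-O5 breaks. C6-C3 rises to a double bond, and O5-C2 rises to a double bond. All four reacting atoms are ring atoms, so the transition state is itself a ring of four atoms.

What would one expect from the structures alone? The forecaster reasoned that two sigma bonds have to be given up while only two pi bonds are gained. It reasoned that opening the small ring would pay back part of that cost. The barrier was therefore expected to be demanding compared with polar ring openings. On the sequence, the forecaster thought the carbon-oxygen bond to be the weaker and more polarized of the two breaking bonds. Stretching it should let O5 take on carboxylate-like character, and the positive character growing at C3 should then draw the electrons of the carbon-carbon bond into the new pi bond. The forecaster argued that the amino group on C6 would push charge the same way, so that the carbon-carbon bond would come second. The forecaster pictured a saddle point roughly midway between closed ring and separated fragments. The path should then descend to the products without a pause.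

Now the path itself, from the reactant end. Two conventions hold throughout. On energies, unless something else is named, an energy here is an electronic energy at B3LYP-D3(BJ)/def2-SVP in the gas phase, and a barrier is counted from the minimum at the reactant end of the path. On the bonds, the bond orders are of Wiberg's kind, in the IAO basis and the charges are IAO charges.

The place to look is the top of the climb, at the two ring bonds that are being given up. 48% into the stretch of the path in which the bonds change, the electronic energy at B3LYP-D3(BJ)/def2-SVP in the gas phase stands at 41.1 kcal/mol above the minimum at the reactant end of the path; C6-C2 is 1.79 Å long (bond order 0.54), C3-O5 is 2.08 Å long (0.27). For this climb the calculation gives a barrier of 41.1 kcal/mol in electronic energy above the minimum at the reactant end of the path at B3LYP-D3(BJ)/def2-SVP in the gas phase. On the same geometry the second method gives a barrier of 45.4 kcal/mol in electronic energy above the minimum at the reactant end of the path at ωB97M-V/def2-TZVP//B3LYP-D3(BJ)/def2-SVP in the gas phase. On the height, the blind forecast of 40.0 kcal/mol for the barrier in electronic energy above the minimum at the reactant end of the path at B3LYP-D3(BJ)/def2-SVP in the gas phase came out 1.1 kcal/mol too low, which counts as a hit.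

Where does this saddle point lie between ring and fragments? By the calculation, the blind forecast that the transition state would be central holds: judged by how far the bond changes have come, the transition state is central.

Do the two breaking bonds change one by one? C3-O5 reaches half of its change at 38% of the stretch of the path in which the bonds change. C6-C2 reaches half of its change at 53% of that stretch. On the sequence, the blind forecast that C3-O5 would change before C6-C2 along the path has the numbers leaning its way: they put C3-O5 ahead, though not by enough on every measure for a firm call.

Beyond the top, the thing to watch is what remains of the two ring bonds as carbon dioxide and the enamine part. 77% into the stretch of the path in which the bonds change, the electronic energy at B3LYP-D3(BJ)/def2-SVP in the gas phase stands at 22.8 kcal/mol above the minimum at the reactant end of the path; C6-C2 is 2.05 Å long (bond order 0.18), C3-O5 is 2.24 Å long (0.04).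

Is there any pause on the way to the products? As to the form of the path, the blind forecast that the path would run in one stage holds: the path has a single stage.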